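Start with the groups on the reacting atoms in `N#C/[CH:8]=[CH:2]/[CH:4]=[CH2:1].CC(C)[CH:5]=[O:7]>>CC(C)[C@H:5]1[C@@H:8](C#N)[CH:2]=[CH:4][CH2:1][O:7]1`. As drawn, from left to right, this step is a hetero-Diels-Alder reaction of a diene with a heterodienophile. The diene is `N#C/[CH:8]=[CH:2]/[CH:4]=[CH2:1]`, an open chain of four carbons running C8, C2, C4, C1, with one double bond between C8 and C2 and another between C4 and C1. A cyano group sits on C8, which also carries one hydrogen. C1 at the other end is a plain methylene end with two hydrogens. The inner carbons C2 and C4 carry one hydrogen each. The heterodienophile is `CC(C)[CH:5]=[O:7]`, an aldehyde: C5 is double-bonded to O7 and carries one hydrogen and an isopropyl group, whose branching carbon is bonded directly to C5. Two bonds form in this step. C8-C5 forms between the cyano-bearing end of the diene and the aldehyde carbon, and C1-O7 forms between the methylene end and the aldehyde oxygen. In the same step C8-C2 drops to a single bond, C4-C1 drops to a single bond and C5-O7 drops to a single bond, while C2-C4 rises to a double bond. At the saddle point the reacting atoms form a ring of six atoms, and the transition state is endo. The product is `CC(C)[C@H:5]1[C@@H:8](C#N)[CH:2]=[CH:4][CH2:1][O:7]1`. What is new in it is a six-membered ring of five carbons and one oxygen, with a double bond at C2-C4. C5 now bears the isopropyl group and C8 the cyano group, and both are stereocentres with their configuration drawn. The geometries come from B3LYP-D3(BJ)/def2-SVP; the barriers, electronic energies in the gas phase, count from the separated molecules. From B3LYP/def2-SVP to B3LYP-D3(BJ)/def2-SVP this step's barrier goes from 31.4 kcal/mol to 21.7 kcal/mol: by -9.7 kcal/mol. The 638 steps of its class computed alike show -7.2 kcal/mol in the median for that change, eight of ten between -8.9 kcal/mol and -6.0 kcal/mol: this step lies under the lower end of that span. A next step of this class computed alike: its barrier at B3LYP/def2-SVP plus the class's median, give or take 1.7 kcal/mol, is what to expect at B3LYP-D3(BJ)/def2-SVP: it held in eight of ten or more of these steps. For this step the sum is 24.2 kcal/mol and the barrier at B3LYP-D3(BJ)/def2-SVP 21.7 kcal/mol: 2.5 kcal/mol apart, outside the allowance.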